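`Br/[CH:9]=[CH:6]/[CH:4]=[CH2:3].C[N:7]=[O:1]`

Two bonds have to be made here, and both are new: C9-N7 forms and C3-O1 forms. No bond breaks outright, and the other four changes are changes of order. C6-C4 rises to a double bond. C9-C6 drops to a single bond, C4-C3 drops to a single bond, and N7-O1 drops to a single bond. The whole reaction, with its labels, is `Br/[CH:9]=[CH:6]/[CH:4]=[CH2:3].C[N:7]=[O:1]>>C[N:7]1[C@H:9](Br)[CH:6]=[CH:4][CH2:3][O:1]1`.

The diene is `Br/[CH:9]=[CH:6]/[CH:4]=[CH2:3]`, an open chain of four carbons, C9, C6, C4 and C3, that carries two double bonds. C3 is the bare methylene end, with two hydrogens and no other group. C9 is the opposite end of the chain and bears the bromine and one hydrogen. C6 and C4 are the inner carbons, each with one hydrogen. The partner is nitrosomethane, `C[N:7]=[O:1]`, a small molecule in which a methyl group sits on N7 and O1 carries no group at all.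

As drawn, the nitrogen goes to the bromine-bearing end of the chain and the oxygen goes to the methylene end. The product is `C[N:7]1[C@H:9](Br)[CH:6]=[CH:4][CH2:3][O:1]1`, a ring of six atoms that runs N7, C9, C6, C4, C3, O1 and back to N7, with nitrogen and oxygen side by side. The methyl group stays on the ring nitrogen. The bromine stays on C9, now a saturated ring carbon next to that nitrogen, and this carbon is drawn as a stereocentre with one definite configuration. C3 is now a ring methylene next to the oxygen. The one double bond left in the ring stands between the two inner carbons.

As drawn, this reaction is a hetero-Diels-Alder reaction of a diene with a heterodienophile; a card of that class is counted over 54 such reactions that we have computed ourselves, each with a path that joins its two ends; all of them are computed here along the path that takes the exo approach, form pairings other than those of a cyclopentadiene, a furan, butadiene or a 1-substituted open-chain diene with an aliphatic aldehyde, and have 7 to 10 non-hydrogen atoms in all. The level is ωB97M-V/def2-TZVP//B3LYP-D3(BJ)/def2-SVP in the gas phase, the energies are electronic, and a barrier counts from the separated molecules. The card's barriers have a median of 22.3 kcal/mol; eight of ten lie between 19.9 kcal/mol and 29.4 kcal/mol. Tried on its own members, each left out in turn, the median of the others misses the calculated barrier by 2.8 kcal/mol on the mean; 52% of these estimates lie within two kcal/mol. Left out in its turn, this reaction is given 22.3 kcal/mol. Computed for this reaction itself, the barrier is 21.9 kcal/mol. This barrier lies inside the span in which eight of ten of the card's barriers lie. At 0.4 kcal/mol too high, the estimate's miss is smaller than the card's mean error of 2.8 kcal/mol. At the saddle point, C9-N7 measures 1.74 Å to 2.08 Å in eight of ten of the card's reactions, 1.95 Å by the card's estimate and 1.95 Å in the calculation; C3-O1 measures 2.00 Å to 2.30 Å in eight of ten of the card's reactions, 2.19 Å by the card's estimate and 2.18 Å in the calculation. The saddle point is early, judged by how far the bond changes have come.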